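Take the ring of six atoms in which the bonds change, and read it off the reaction as drawn: `Cl[C:8]1=[CH:2][CH:9]=[CH:7]C1.C1COC([CH:3]=[O:5])O1>>Cl[C@@:8]12C[C@@H:7]([CH:9]=[CH:2]1)[C@H:3](C1OCCO1)[O:5]2`. C7, C9, C2 and C8 belong to the five-membered ring of `Cl[C:8]1=[CH:2][CH:9]=[CH:7]C1`, and C8 carries the chlorine. C3 and O5 are the carbon and oxygen of the aldehyde group of `O=CC1OCCO1`.

As drawn, from left to right, this step is a hetero-Diels-Alder reaction of a diene with a heterodienophile.

What changes? C7-C3 forms, and C8-O5 forms. C9-C2 rises to a double bond. C7-C9 drops to a single bond, C2-C8 drops to a single bond, and C3-O5 drops to a single bond. The transition state is exo. The product is `Cl[C@]12C=C[C@H](C1)[C@H](C1OCCO1)O2`.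

Now, how high is the barrier of this step? And what do you mean by "the barrier": counted from where, at which level, in which medium? Let us settle these in turn.

Begin with the convention. Here the level is ωB97M-V/def2-TZVP//B3LYP-D3(BJ)/def2-SVP in the gas phase, energies are told in electronic energy and a barrier is measured from the separated molecules, save where something else is named. On that footing, the step has a 14.2 kcal/mol barrier at ωB97M-V/def2-TZVP//B3LYP-D3(BJ)/def2-SVP in the gas phase, in electronic energy, above the separated molecules.

From where do you count, though? The two partners also form a complex at the reactant end of the path, a minimum and a starting point of its own. Count from it and you find a 19.9 kcal/mol barrier at ωB97M-V/def2-TZVP//B3LYP-D3(BJ)/def2-SVP in the gas phase, in electronic energy, above the complex of the two partners. How far apart do the two zeros lie at the level that made the geometries? Counted from the complex of the two partners the barrier in electronic energy at B3LYP-D3(BJ)/def2-SVP in the gas phase is 8.1 kcal/mol higher than counted from the separated molecules. Keep basis-set superposition in mind: with a double-zeta basis, partners that sit close use each other's basis functions, so the complex and the saddle point both come out a few kcal/mol too low relative to the separated molecules.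

Now hold the structures and change the method. What does each method give? Keeping the structures of the saddle point and of the minima on both sides as B3LYP-D3(BJ)/def2-SVP gave them, the barrier in electronic energy above the separated molecules in the gas phase is 9.0 kcal/mol at B3LYP-D3(BJ)/def2-SVP, 10.2 kcal/mol at PBE0-D3(BJ)/def2-TZVP, 14.6 kcal/mol at ωB97X-D/6-311+G(d,p), 16.8 kcal/mol at ωB97X-D/def2-TZVP and 14.2 kcal/mol at ωB97M-V/def2-TZVP. And each shift against the geometry's own level? Take them one by one. To start, going from B3LYP-D3(BJ)/def2-SVP to PBE0-D3(BJ)/def2-TZVP//B3LYP-D3(BJ)/def2-SVP, in electronic energy in the gas phase, raises the barrier, counted from the separated molecules, by 1.2 kcal/mol. Next, going from B3LYP-D3(BJ)/def2-SVP to ωB97X-D/6-311+G(d,p)//B3LYP-D3(BJ)/def2-SVP, in electronic energy in the gas phase, raises the barrier, counted from the separated molecules, by 5.6 kcal/mol. Then, going from B3LYP-D3(BJ)/def2-SVP to ωB97X-D/def2-TZVP//B3LYP-D3(BJ)/def2-SVP, in electronic energy in the gas phase, raises the barrier, counted from the separated molecules, by 7.8 kcal/mol.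

The medium comes last. What does a continuum around the molecules do to the barrier? To start, going from the gas phase to a conductor-like polarizable continuum model of toluene at B3LYP-D3(BJ)/def2-SVP, in electronic energy, moves the barrier, counted from the separated molecules, by 0.7 kcal/mol: the two values count as about the same. Next, going from the gas phase to the SMD (solvation model based on density) continuum model of toluene at B3LYP-D3(BJ)/def2-SVP, in electronic energy, raises the barrier, counted from the separated molecules, by 1.7 kcal/mol. Then, going from the gas phase to the SMD (solvation model based on density) continuum model of acetonitrile at B3LYP-D3(BJ)/def2-SVP, in electronic energy, raises the barrier, counted from the separated molecules, by 1.9 kcal/mol.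

Where does the step lead? The step has a reaction energy of -8.5 kcal/mol at B3LYP-D3(BJ)/def2-SVP in the gas phase, in electronic energy, between the minima at the two ends of the path. It has a reaction energy of -12.7 kcal/mol at ωB97M-V/def2-TZVP//B3LYP-D3(BJ)/def2-SVP in the gas phase, in electronic energy, between the minima at the two ends of the path.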